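`CC[C:7]1=[CH:1][CH:8]=[C:11](C)[CH2:10][CH2:9]1.Cl[C:4]#[CH:2]`

Note to self, substituents come first: an ethyl group sits on C7 and a methyl group on C11. The ring methylene carbons C9 and C10 are bonded to each other, with C9 next to C7 and C10 next to C11. On the alkyne, chlorine sits on C4 and a hydrogen on C2. The step as drawn, with labels: `CC[C:7]1=[CH:1][CH:8]=[C:11](C)[CH2:10][CH2:9]1.Cl[C:4]#[CH:2]>>CC[c:7]1[cH:1][cH:8][c:11](C)[cH:10][cH:9]1.Cl[CH:4]=[CH2:2]`. The step drawn here, read from left to right, is a transfer of two hydrogens from a cyclohexadiene to an alkyne, drawn as one step.

Left side: the cyclohexadiene is a six-membered ring with double bonds C7-C1 and C8-C11, joined through the single bond C1-C8. Its partner is chloroethyne. Right side: the ring is now a benzene ring with ethyl and methyl para to each other, and the second product is chloroethene. H10 passes from C10 to C2, so H10-C10 is gone and H10-C2 is new. H9 passes from C9 to C4, so C9-H9 is gone and H9-C4 is new. C2-C4 is a triple bond on the left and a double bond on the right. C10-C9, C10-C11, C9-C7 and C1-C8 are drawn single on the left and are bonds of the benzene ring on the right. C7-C1 and C8-C11 are drawn double on the left and are bonds of that ring on the right. In chloroethene, C4 holds chlorine and the former H9, while C2 holds two hydrogens.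

Electronic energies in the gas phase are used throughout; the two levels differ in how the energy is computed, not in the structures: the geometries are those of B3LYP-D3(BJ)/def2-SVP; by reaction energy is meant the difference between the separate, relaxed molecules of the two sides. This step's reaction energy is -58.4 kcal/mol at B3LYP-D3(BJ)/def2-SVP and -54.7 kcal/mol at ωB97M-V/def2-TZVP, a shift of +3.7 kcal/mol. Within the class, over 46 counted steps, the median shift is +4.2 kcal/mol and eight of ten fall between +3.3 kcal/mol and +5.3 kcal/mol; this step, one of those counted, lies inside that span. On a further step of the class, add 4.2 kcal/mol to its reaction energy at B3LYP-D3(BJ)/def2-SVP to estimate the one at ωB97M-V/def2-TZVP, give or take 1.1 kcal/mol, as far as that span reaches from the median; it is the shift's spread that the margin measures: how near either level comes to the true value is another matter. On this step: -58.4 kcal/mol plus 4.2 kcal/mol gives -54.2 kcal/mol, against -54.7 kcal/mol at ωB97M-V/def2-TZVP; the two values lie 0.5 kcal/mol apart, inside the margin; taken over unchanged, the value at B3LYP-D3(BJ)/def2-SVP would lie 3.7 kcal/mol from the one at ωB97M-V/def2-TZVP.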